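At the reactant end of the path there are two separate molecules, and a careful reader asks first what exactly each one is. One is `CC(=O)/[CH:8]=[N+:6](\C)[CH2-:3]`. Read along its chain: C8 carries an acetyl group and a hydrogen and is doubly bonded to N6; N6 carries a methyl group and the formal positive charge and is also bonded to C3; C3 is a methylene end with the formal negative charge. The other molecule is `FC(F)(F)[CH:7]=[CH2:9]`, in which C7 carries the trifluoromethyl group and is doubly bonded to the methylene carbon C9.

The step drawn here, read from left to right, is a 1,3-dipolar cycloaddition of an azomethine ylide to an alkene.

What has to stand at the other side of the arrow? The drawn result is `CC(=O)[C@@H:8]1[N:6](C)[CH2:3][C@@H:7](C(F)(F)F)[CH2:9]1`. This product holds a five-membered ring with one nitrogen in it. Walking round that ring gives the sequence C8, N6, C3, C7, C9 and back to C8. The acetyl group stays on C8, the trifluoromethyl group on C7 and the methyl group on N6.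

Setting the two sides of the arrow against each other names the bonds at stake. C8-C9 forms. C3-C7 forms. C9-C7 drops to a single bond, and so does C8-N6.

A drawing records only the two ends of a path, and any statement on the bonds in between needs a measure. By bond order is meant the Wiberg bond order in the IAO basis, by charge the IAO charge. Three questions remain open. Where along the path does the transition state lie? How high is it? Do C8-C9 and C3-C7 change together or one after the other?

A height needs a stated reference. Unless something else is named, an energy here is an electronic energy at B3LYP-D3(BJ)/def2-SVP in the gas phase, and a barrier is counted from the complex of the two partners.

Begin near the start of the stretch in which the bonds change, and read the two carbon pairs there. In the calculation, at 2% of the stretch of the path in which the bonds change the electronic energy at B3LYP-D3(BJ)/def2-SVP in the gas phase is 0.9 kcal/mol above the complex of the two partners, with C8-C9 at 2.69 Å (bond order 0.11), C3-C7 at 2.77 Å (0.09).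

What has to be known next is the place of the saddle point on that same stretch. The transition state comes at 35% of the stretch of the path in which the bonds change. A place on the stretch still calls for a judgement based on the bonds themselves. Judged by how far the bond changes have come, the transition state is early.

Now the height of that saddle point. The calculation finds a barrier of 2.8 kcal/mol in electronic energy above the complex of the two partners at B3LYP-D3(BJ)/def2-SVP in the gas phase. Beside it stands a barrier of 4.3 kcal/mol in electronic energy above the complex of the two partners at ωB97M-V/def2-TZVP//B3LYP-D3(BJ)/def2-SVP in the gas phase.

That leaves the two new bonds: do they change together or one after the other? A useful test is the place where each one reaches the midpoint of its change. C8-C9 reaches half of its change at 55% of the stretch of the path in which the bonds change, and C3-C7 reaches half of its change at 54% of that stretch. The same comparison can be made at the saddle point itself. C3-C7 and C8-C9 are about equally far along at the transition state. How many stages does the path have, then? Along the path the bonds change in one stage.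

There is one more place worth reading, past the transition state, and the same two carbon pairs are the thing to look at. At 76% of the stretch of the path in which the bonds change the electronic energy at B3LYP-D3(BJ)/def2-SVP in the gas phase is 14.4 kcal/mol below the complex of the two partners, with C8-C9 at 1.95 Å (bond order 0.74), C3-C7 at 1.90 Å (0.76). The point at 76% of that stretch is not the path's end: its energy stands 29.7 kcal/mol above the minimum at the product end of the path. The step has a reaction energy in electronic energy between the minima at the two ends of the path at B3LYP-D3(BJ)/def2-SVP in the gas phase that comes to -44.1 kcal/mol. For steps of this kind the more reliable ωB97M-V/def2-TZVP puts the reaction energy about 9 kcal/mol lower than B3LYP-D3(BJ)/def2-SVP does, which would make it about -53 kcal/mol for this step.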